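B: How much of the new bond exists when this molecule stands at its transition state?

A: Start from the drawing: `CC(C)/[N:6]=[C:1](\C)[N-:7][N+:3]#[C:8]c1ccc(Br)cc1>>CC(C)[n:6]1[c:1](C)[n:7][n:3][c:8]1-c1ccc(Br)cc1`. The step drawn here, read from left to right, is a ring closure of an N-imidoyl nitrile imine to a 4H-1,2,4-triazole.

B: Which bonds have to change?

A: One new sigma bond is drawn: C8-N6 forms. No bond is drawn as breaking. The open chain carries a positive formal charge on N3 and a negative one on N7. C8 shares a triple bond with N3 and carries the bromophenyl group. C1 carries a methyl group and shares a double bond with N6, and N6 carries the isopropyl group. The product holds a five-membered ring.

B: Then the drawing leaves several questions open. How long is C8-N6 at the saddle point, and how much bond order has it acquired there? What has happened by then to the triple bond, to the double bond and to N7-C1, which is drawn single in the reactant? And where between the two ends does the saddle point lie?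

A: For all of this, charges are IAO charges and bond orders are Wiberg bond orders in the IAO basis, at B3LYP-D3(BJ)/def2-SVP. The optimised saddle point has C8-N6 measuring 2.49 Å at the transition state and a bond order of 0.18 for C8-N6. C8-N6 stands at 11% of its change in bond order. For scale, the path closes with C8-N6 measuring 1.39 Å at the product end of the path.

B: And the three neighbouring bonds at that same point?

A: There the calculation has a bond order of 1.14 for N7-C1 at the transition state, a bond order of 2.19 for C8-N3 and a bond order of 1.72 for C1-N6. This is an early transition state.

B: What happens to the charges on the two atoms that are joining?

A: The carbon starts as C8 with a charge of 0.08 e at the reactant end of the path and then appears as C8 with a charge of 0.13 e at the transition state. Its partner starts as N6 with a charge of -0.38 e at the reactant end of the path and then appears as N6 with a charge of -0.36 e at the transition state.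

B: How high is the climb to that point, and where does the step end?

A: Unless something else is named, barriers are counted from the minimum at the reactant end of the path and given in electronic energy, in the gas phase, at ωB97M-V/def2-TZVP//B3LYP-D3(BJ)/def2-SVP. The climb to the saddle point comes out as a barrier that comes to 3.6 kcal/mol above the minimum at the reactant end of the path, in electronic energy at ωB97M-V/def2-TZVP//B3LYP-D3(BJ)/def2-SVP in the gas phase. Once the ring has closed, the step ends with a reaction energy that comes to -60.3 kcal/mol between the minima at the two ends of the path, in electronic energy at ωB97M-V/def2-TZVP//B3LYP-D3(BJ)/def2-SVP in the gas phase.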